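Both partners carry their substituents directly on the atoms that react. The azide `O=S(=O)(c1ccccc1)[N:7]=[N+:3]=[N-:2]` is a chain of three nitrogens: N7 bears the sulfonyl group with its phenyl ring, N3 stands in the middle, and N2 is the bare terminal nitrogen. As drawn, N3 carries a formal positive charge and N2 a formal negative one. The alkene `C/[CH:4]=[CH:1]\[N+](=O)[O-]` has a nitro group on C1 and a methyl group on C4, and each of these two carbons also holds one hydrogen. Either end of the azide can meet either end of the double bond, so two ways of joining the molecules are open.

One way is drawn as `O=S(=O)(c1ccccc1)[N:7]=[N+:3]=[N-:2].C/[CH:4]=[CH:1]\[N+](=O)[O-]>>C[C@H:4]1[N:2]=[N:3][N:7](S(=O)(=O)c2ccccc2)[C@H:1]1[N+](=O)[O-]`. Here N7-C1 and N2-C4 form, and the nitro-bearing carbon ends up on the substituted nitrogen. The other way is drawn as `O=S(=O)(c1ccccc1)[N:7]=[N+:3]=[N-:2].C/[CH:4]=[CH:1]\[N+](=O)[O-]>>C[C@@H:4]1[N:7](S(=O)(=O)c2ccccc2)[N:3]=[N:2][C@@H:1]1[N+](=O)[O-]`. Here N7-C4 and N2-C1 form, and the nitro-bearing carbon ends up on the terminal nitrogen. In both, C1-C4 drops to a single bond, N7-N3 drops to a single bond, and the product holds a five-membered ring of C1, C4, N2, N3 and N7. The sulfonyl group stays on N7 throughout, and the two products differ in which carbon is bonded to that nitrogen.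

The forecaster reasoned that both partners would act as acceptors, with the nitroalkene as the stronger one. The forecaster thought that the empty orbital of the alkene would be polarised toward C4. It reasoned, mistakenly, that the filled orbital of the azide would have its largest lobe on N2; in an azide that lobe lies on the substituted nitrogen, here N7. It argued, also mistakenly, that the sulfonyl group would make N7 the least nucleophilic end of the dipole, whereas N7 remains the more nucleophilic end. The forecaster judged that C1 would be the less electrophilic carbon. The forecaster expected that the nitro-bearing carbon at substituted nitrogen path would have the lower barrier. The forecaster guessed a value for the gap between the two barriers as well.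

What follows is electronic energy at ωB97M-V/def2-TZVP on geometries from B3LYP-D3(BJ)/def2-SVP in the gas phase wherever nothing else is named, with each barrier counted from the separated molecules. As to the two barriers, the blind forecast that the nitro-bearing carbon at substituted nitrogen path would have the lower barrier does not hold: the barrier in electronic energy above the separated molecules at ωB97M-V/def2-TZVP//B3LYP-D3(BJ)/def2-SVP in the gas phase on the nitro-bearing carbon at terminal nitrogen path, 18.5 kcal/mol, is lower than that on the nitro-bearing carbon at substituted nitrogen path, 21.7 kcal/mol. The blind forecast of 3.0 kcal/mol for the gap by which the nitro-bearing carbon at substituted nitrogen path would lie below the other, both barriers taken in electronic energy above the separated molecules at ωB97M-V/def2-TZVP//B3LYP-D3(BJ)/def2-SVP in the gas phase, came out 6.2 kcal/mol too large.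

The next question concerns the two saddle points themselves. In each path the reacting atoms form a ring of five atoms at the transition state. By bond order is meant the Wiberg bond order in the IAO basis, at B3LYP-D3(BJ)/def2-SVP.

Take the saddle point that joins N7 to C1. There N2-C4 at the transition state of the nitro-bearing carbon at substituted nitrogen path, 2.04 Å, is shorter than N7-C1, 2.11 Å. N7-C1 has covered 32% of the way to its product bond order at the transition state of the nitro-bearing carbon at substituted nitrogen path, and N2-C4 has covered 43% of the way to its product bond order.

The rival saddle point joins N7 to C4. There N2-C1 at the transition state of the nitro-bearing carbon at terminal nitrogen path, 2.13 Å, is longer than N7-C4, 2.09 Å. N7-C4 has covered 39% of the way to its product bond order at the transition state of the nitro-bearing carbon at terminal nitrogen path, and N2-C1 has covered 36% of the way to its product bond order. For this pair of bonds, N7-C4 and N2-C1 are about equally far along at the transition state of the nitro-bearing carbon at terminal nitrogen path. Along the reaction coordinate, the transition state is early in both paths.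

With both structures described, the barriers can be set side by side: the barrier in electronic energy above the separated molecules at ωB97M-V/def2-TZVP//B3LYP-D3(BJ)/def2-SVP in the gas phase of the nitro-bearing carbon at substituted nitrogen path lies 3.2 kcal/mol above that of the nitro-bearing carbon at terminal nitrogen path. The nitro-bearing carbon at terminal nitrogen path is favoured over the nitro-bearing carbon at substituted nitrogen path, of the paths computed.

The two ring products can be compared as well, and in the calculation the reaction energy in electronic energy between the separate, relaxed molecules of the two sides at ωB97M-V/def2-TZVP//B3LYP-D3(BJ)/def2-SVP in the gas phase on the nitro-bearing carbon at terminal nitrogen path, -27.1 kcal/mol, is higher than that on the nitro-bearing carbon at substituted nitrogen path, -32.1 kcal/mol. Last comes the second set of barriers: the barrier in electronic energy above the separated molecules at B3LYP-D3(BJ)/def2-SVP in the gas phase on the nitro-bearing carbon at substituted nitrogen path, 14.1 kcal/mol, is higher than that on the nitro-bearing carbon at terminal nitrogen path, 11.7 kcal/mol.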